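`C[C:7]#[N+:8][O-:2].COC[CH:4]=[S:1]>>COC[C@H:4]1[O:2][N:8]=[C:7](C)[S:1]1`

`C=C[C:7]#[N+:8][O-:2].COC[CH:4]=[S:1]>>C=C[C:7]1=[N:8][O:2][C@H:4](COC)[S:1]1`

Taken from left to right as drawn, each of the two reactions is a 1,3-dipolar cycloaddition of a nitrile oxide to a thiocarbonyl group.

One swap separates the two drawings: the methyl member has a methyl group on C7, and the vinyl member has a vinyl group there. Apart from that group, one account covers both reactions. Left-hand side: a nitrile oxide, with C7 triply bonded to N8 and N8 singly bonded to O2, a formal plus charge on N8 and a formal minus charge on O2. Its partner, shared by both members, is a thiocarbonyl compound: C4 is double-bonded to S1 and carries a hydrogen and a methoxymethyl group. Right-hand side: one five-membered ring, running S1, C7, N8, O2, C4 and back to S1. Two bonds are new there, C7-S1 and O2-C4. S1-C4 drops to a single bond. C7-N8 is drawn triple on the left and double on the right. The formal charges on N8 and O2 are gone, and no pair of atoms loses its connection outright. Note for later: the changed group sits directly on C7, an atom whose bonds change, on both sides. On the left, C7 is the carbon end of the nitrile oxide; on the right, it is the ring carbon bonded to N8 and S1.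

Reactants and products keep their gas-phase structures, and the solvent model is applied to these in a single-point calculation; neither the kind of energy nor the level changes: each number is an electronic reaction energy at B3LYP-D3(BJ)/def2-SVP; both reaction energies are defined alike: the difference between the separate, relaxed molecules of the two sides, with the left-hand side subtracted; two reaction energies within 1.0 kcal/mol of each other are too close to call; otherwise the more negative one is named as the lower. Taken in the gas phase, the reaction energy is -43.6 kcal/mol in the methyl member's case and -44.1 kcal/mol in the vinyl member's: too close to call, the difference being 0.5 kcal/mol. In a conductor-like polarizable continuum model of acetonitrile, -41.0 kcal/mol is computed as the reaction energy of the methyl member, -42.4 kcal/mol as that of the vinyl member; the two differ by 1.4 kcal/mol, with the vinyl member the lower. Run the vinyl member's reaction forwards and the methyl member's backwards, on paper: the energy of that exchange is the vinyl member's reaction energy less the methyl member's. On going from the gas phase to the conductor-like model of acetonitrile the reaction energy of the methyl member shifts by +2.6 kcal/mol, the one of the vinyl member by +1.7 kcal/mol; that takes the difference from -0.5 kcal/mol to -1.4 kcal/mol: a change of 0.9 kcal/mol. Within the class (83 counted pairs from 59 reactions), this change of medium shifts a reaction energy by 2.1 kcal/mol and the difference within a pair by 0.2 kcal/mol, median sizes; in eight pairs out of ten the difference changes by at most 0.9 kcal/mol; ranking is possible in the gas phase for 55 pairs: in the conductor-like model of acetonitrile the ranking comes out the same in 53, opposite in none, too close to call in 2; this pair is one of the pairs counted for the class. For one more pair from the class, take the difference in the conductor-like model of acetonitrile to be its value in the gas phase: within 0.9 kcal/mol of that value eight times out of ten; the lower member stays the lower in 53 of 55 pairs that can be ranked; one reaction energy alone shifts by 2.1 kcal/mol in the median, at least double the 0.2 kcal/mol of a difference; the counts compare one setting with the other and give no verdict on the continuum model. The rule, applied to this pair, misses by 0.9 kcal/mol, within the 0.9 kcal/mol allowed; no ranking can be given in the gas phase; in the conductor-like model of acetonitrile the vinyl member is the lower.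

How often such an estimate holds was counted on some computed cases of the class; for further cases it may hold less often.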